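Start with what is drawn, class, before any energy. One partner is `C[C:9]#[N+:3][CH2-:7]`: a methyl group sits on C9, and C7 is a methylene end bonded to N3. The formal positive charge stands on N3 and the formal negative charge on C7. The other partner is `c1cncc([C:1]#[CH:4])c1`: C4 carries a hydrogen, and C1 carries the 3-pyridyl ring. What happens to them? Here is the step as drawn: `C[C:9]#[N+:3][CH2-:7].c1cncc([C:1]#[CH:4])c1>>C[C:9]1=[N:3][CH2:7][C:1](c2cccnc2)=[CH:4]1`. C9-C4 forms and C7-C1 forms. The drawn product has a five-membered ring.

What do we change? Swap the alkyne for `[CH:4]#[C:1]c1ccc([N+](=O)[O-])cc1`, with the 4-nitrophenyl group on C1. You are changing the group on the very atom that takes on the new bond to C7, and the dipole stays as it was.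

What might you expect with only these drawings in hand? The forecaster reasoned that the dipole would react best with an electron-poor partner. It reasoned that the question came down to how much electron density each aryl ring would pull out of the alkyne. It argued that a para nitro group could spread the charge building on C1 onto the nitro oxygens. It judged that a ring nitrogen meta to the alkyne would have a small effect. The forecaster expected the 4-nitrophenyl member to have the lower barrier, and it guessed a size for the gap.

Unless something else is named, barriers are counted from the separated molecules and given in electronic energy, in the gas phase, at ωB97M-V/def2-TZVP//B3LYP-D3(BJ)/def2-SVP. The blind forecast that the 4-nitrophenyl member would have the lower barrier holds: the barrier in electronic energy above the separated molecules at ωB97M-V/def2-TZVP//B3LYP-D3(BJ)/def2-SVP in the gas phase for the 4-nitrophenyl member, 5.8 kcal/mol, is lower than that for the 3-pyridyl member, 7.4 kcal/mol. On the size of the gap: the blind forecast of 2.5 kcal/mol for the gap by which the 4-nitrophenyl member would lie below the other, both barriers taken in electronic energy above the separated molecules at ωB97M-V/def2-TZVP//B3LYP-D3(BJ)/def2-SVP in the gas phase, came out 0.9 kcal/mol too large, which counts as a hit. Side by side, the barrier in electronic energy above the separated molecules at ωB97M-V/def2-TZVP//B3LYP-D3(BJ)/def2-SVP in the gas phase of the 3-pyridyl member lies 1.6 kcal/mol above that of the 4-nitrophenyl member.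

Now go to the transition states. Which bond do you look at now? The group sits on C1. The bond to ask about is C7-C1. Here C7-C1 at the transition state of the 4-nitrophenyl member, 2.79 Å, is longer than that bond at the transition state of the 3-pyridyl member, 2.68 Å. Within each member, C7-C1 at the transition state of the 4-nitrophenyl member, 2.79 Å, is longer than C9-C4, 2.32 Å, and C9-C4 at the transition state of the 3-pyridyl member, 2.34 Å, is shorter than C7-C1, 2.68 Å.

What about the other forming bond, and the progress of the two? By bond order is meant the Wiberg bond order in the IAO basis, at B3LYP-D3(BJ)/def2-SVP. With that meaning fixed, the two members are about the same in the C9-C4 distance and the mean share of their change in bond order that the two forming bonds have made, all at the transition state. How evenly do the two bonds change? The synchronicity at the transition state of the 4-nitrophenyl member, 0.68, is smaller than that at the transition state of the 3-pyridyl member, 0.83. And where on the path does each saddle point stand? The transition state is early in both members.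

Where does the step end? The reaction energy in electronic energy between the separate, relaxed molecules of the two sides at ωB97M-V/def2-TZVP//B3LYP-D3(BJ)/def2-SVP in the gas phase for the 4-nitrophenyl member, -98.0 kcal/mol, and that for the 3-pyridyl member, -97.6 kcal/mol, are about the same.

You can also read the barriers on the geometry's own footing: the barrier in electronic energy above the separated molecules at B3LYP-D3(BJ)/def2-SVP in the gas phase for the 4-nitrophenyl member, 1.1 kcal/mol, is lower than that for the 3-pyridyl member, 3.7 kcal/mol.

Now, does the barrier go along with the C7-C1 distance in this pair?

In this pair the lower barrier in electronic energy above the separated molecules at ωB97M-V/def2-TZVP//B3LYP-D3(BJ)/def2-SVP in the gas phase goes with the longer C7-C1 distance at the transition state.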